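`Br[c:1]1[cH:8][cH:6]o[cH:5]1.CS(=O)(=O)[C:4](C)=[CH2:9]`

Let's start at the board with the diene, `Br[c:1]1[cH:8][cH:6]o[cH:5]1`, which is the same in all five members. Bromine sits on C1, and C1 is bonded to C5, one of the two ring carbons attached to oxygen. The other such carbon, C6, is bonded to C8, which carries hydrogen. The alkene has a methylene end, C9, and a substituted end, C4, and C4 carries a methyl group along with the group that varies. That group therefore sits directly on one of the reacting carbons.

We can write the whole change for one member: `Br[c:1]1[cH:8][cH:6]o[cH:5]1.CS(=O)(=O)[C:4](C)=[CH2:9]>>CS(=O)(=O)[C@:4]1(C)[C@@H:5]2O[C@@H:6]([CH:8]=[C:1]2Br)[CH2:9]1`. Two bonds form, C6-C9 and C5-C4. The C8-C1 bond rises to a double bond, while C6-C8, C1-C5 and C9-C4 each drop to a single bond. The reacting atoms make a ring of six atoms at the transition state, and in the product the oxygen bridges C5 and C6, with bromine still on C1.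

Now let's see what differs. In `[CH2:9]=[C:4](C)S(C)(=O)=O`, sulfur stands on C4, bearing two oxygens and a methyl group. In `[CH2:9]=[C:4](C)C=O`, the atom on C4 is a carbonyl carbon with a hydrogen, and in `[CH2:9]=[C:4](C)C(C)=O` it is a carbonyl carbon with a methyl group. Those two differ by that one substituent. In `[CH2:9]=[C:4](C)C#N`, C4 bears a carbon triply bonded to nitrogen, which makes three members with carbon on C4. In `C=C(C)[N+](=O)[O-]`, nitrogen stands there, drawn with a formal plus charge and with a formal minus charge on one oxygen.

What would one expect from these drawings alone? The forecaster reasoned that the barrier would depend mainly on how strongly the group on C4 would pull down the empty orbital of the alkene. The nitro group was expected to be the strongest acceptor and should give the lowest barrier. A small conjugated formyl group should come next. The forecaster thought that the extra methyl of the acetyl group would twist it slightly out of conjugation and would put it a little above formyl. The methylsulfonyl group was thought to have no pi system for conjugation, and it was expected to activate less than a carbonyl. The forecaster judged the cyano group to be the weakest acceptor of the five, and it expected the highest barrier there.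

First we need the ground rules for the energies: unless something else is named, an energy here is an electronic energy at ωB97M-V/def2-TZVP on geometries from B3LYP-D3(BJ)/def2-SVP in the gas phase, and a barrier is counted from the separated molecules. The members are compared by their exo transition states, and the endo ones are left out.

Now the ladder of barriers. The blind forecast that the barriers would rise in the order the nitro member, the formyl member, the acetyl member, the methylsulfonyl member and the cyano member does not hold: in rising order of the barrier in electronic energy above the separated molecules at ωB97M-V/def2-TZVP//B3LYP-D3(BJ)/def2-SVP in the gas phase: the methylsulfonyl member, 18.4 kcal/mol, and the nitro member, 19.0 kcal/mol, about the same; the acetyl member, 20.7 kcal/mol, and the cyano member, 21.0 kcal/mol, and the formyl member, 21.4 kcal/mol, about the same. The span of that ladder is a range of 3.0 kcal/mol between the lowest and the highest value of the barrier in electronic energy above the separated molecules at ωB97M-V/def2-TZVP//B3LYP-D3(BJ)/def2-SVP in the gas phase in the series. Beside it we can write a range of 3.7 kcal/mol between the lowest and the highest value of the barrier in electronic energy above the separated molecules at B3LYP-D3(BJ)/def2-SVP in the gas phase in the series.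

Let's put the reaction energies on the board. In rising order of the reaction energy in electronic energy between the separate, relaxed molecules of the two sides at ωB97M-V/def2-TZVP//B3LYP-D3(BJ)/def2-SVP in the gas phase: the methylsulfonyl member, -18.4 kcal/mol; the nitro member, -17.3 kcal/mol; the cyano member, -14.5 kcal/mol; the formyl member, -12.9 kcal/mol, and the acetyl member, -12.8 kcal/mol, about the same.

Does the reaction energy go along with the barrier here?

Among the five members, in every pair that differs in both, the lower barrier in electronic energy above the separated molecules at ωB97M-V/def2-TZVP//B3LYP-D3(BJ)/def2-SVP in the gas phase goes with the lower reaction energy between the separate, relaxed molecules of the two sides.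

Next we come to the two forming bonds at the transition state. By bond order is meant the Wiberg bond order in the IAO basis, by charge the IAO charge, at B3LYP-D3(BJ)/def2-SVP. The varied group stands on C4. The bond to ask about is C5-C4. In rising order of the length of C5-C4 at the transition state: the methylsulfonyl member, 2.29 Å; the nitro member, 2.36 Å, and the cyano member, 2.38 Å, about the same; the acetyl member, 2.47 Å; the formyl member, 2.54 Å.

Does the C5-C4 distance at the transition state go along with the barrier?

Among the five members, in every pair that differs in both, the lower barrier in electronic energy above the separated molecules at ωB97M-V/def2-TZVP//B3LYP-D3(BJ)/def2-SVP in the gas phase goes with the shorter C5-C4 distance at the transition state; in one further pair the barrier differs though that distance does not.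

Now let's take each saddle point on its own terms. The transition state is central in all five members. Here is the pair of bonds for the methylsulfonyl group: C5-C4 at the transition state of the methylsulfonyl member, 2.29 Å, is longer than C6-C9, 2.00 Å. With the formyl group on C4, C5-C4 at the transition state of the formyl member, 2.54 Å, is longer than C6-C9, 1.89 Å, and C6-C9 is further along than C5-C4 at the transition state of the formyl member. Moving to the nitro group, C5-C4 at the transition state of the nitro member, 2.36 Å, is longer than C6-C9, 1.96 Å, and C6-C9 is further along than C5-C4 at the transition state of the nitro member. The acetyl group brings us back to a carbonyl carbon on C4: C6-C9 at the transition state of the acetyl member, 1.92 Å, is shorter than C5-C4, 2.47 Å, and at the transition state of the acetyl member, C5-C4 is less advanced than C6-C9. We finish the board with the cyano group, where C6-C9 at the transition state of the cyano member, 1.94 Å, is shorter than C5-C4, 2.38 Å, and at the transition state of the cyano member, C5-C4 is less advanced than C6-C9.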